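`COC(OC)[C:9]1=[CH:6][C@H:4](C)[S:8](=O)(=O)[CH2:2]1`

Two bonds have to break here, C4-S8 and C2-S8; find them both as you read the reaction: `COC(OC)[C:9]1=[CH:6][C@H:4](C)[S:8](=O)(=O)[CH2:2]1>>COC(OC)[C:9](/[CH:6]=[CH:4]/C)=[CH2:2].O=[S:8]=O`. As drawn, from left to right, this step is a cheletropic loss of sulfur dioxide from a 3-sulfolene to a diene. What is the starting molecule? It is `COC(OC)[C:9]1=[CH:6][C@H:4](C)[S:8](=O)(=O)[CH2:2]1`, a five-membered ring of four carbons and one sulfur, and you walk round it as C2, C9, C6, C4, S8. S8 carries two oxo oxygens and is joined to both C2 and C4. C2 is a methylene. C4 bears one hydrogen and a methyl group, and it is a stereocentre. C9 and C6 share the ring's double bond; C6 bears one hydrogen, and C9 bears a dimethoxymethyl group, a carbon with two methoxy groups and one hydrogen. What comes out? You get two molecules. S8 departs with its two oxygens as sulfur dioxide, `O=S=O`. The other molecule is the open-chain diene `[CH2:2]=[C:9](/[CH:6]=[CH:4]/C)C(OC)OC`. C4-C6 rises to a double bond, trans as drawn. C9-C2 rises to a double bond, with C2 at the end of the chain bearing two hydrogens. C6-C9 drops to a single bond between the two new double bonds. C4 now bears its methyl group and one hydrogen, and it is a stereocentre no longer. In this class one molecule passes through the saddle point; its barriers here are measured from the reactant at its lowest located minimum, at B3LYP-D3(BJ)/def2-SVP, on that level's own geometries and harmonic frequencies, the gas ideal at 1 atm, 298.15 K. To the electronic barrier are added the changes in zero-point energy and thermal enthalpy and the entropy term, which is minus the temperature times the change in entropy. In free energy the barrier of this step reads 16.5 kcal/mol, in electronic energy 19.9 kcal/mol: they differ by the correction, -3.4 kcal/mol. One molecule keeps its translation and nearly all its rotation: the entropy term alone comes to -1.8 kcal/mol. Four in five of 488 counted steps of the class show a correction from -3.3 kcal/mol to -1.8 kcal/mol, median -2.6 kcal/mol; this step's correction lies under that range. For a further step of the class: its electronic barrier less 2.6 kcal/mol, margin 0.8 kcal/mol: enough in at least four of five counted steps. 19.9 kcal/mol less 2.6 kcal/mol leaves 17.3 kcal/mol; computed: 16.5 kcal/mol; the gap, 0.8 kcal/mol, lies inside the margin; the margin is the longer of that range's two sides from the median, so a step beyond the end nearer the median can still lie inside it. This step's electronic barrier is better taken from ωB97M-V/def2-TZVP, which on the same geometries gives 32.4 kcal/mol.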